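The bonds come off the drawing `[Br:9][CH2:2]CCC[N:5](C[C@@H]1NCCN(c2ccccc2)C1)Cc1ccc(NS(=O)(C)=O)cc1>>N1CCN(C[C@@H]1C[N+:5]1([CH2:2]CCC1)Cc1ccc(cc1)NS(C)(=O)=O)c1ccccc1.[Br-:9]`: N5-C2 has to form and C2-Br9 has to break. Those two are my whole list.

What happens here is a ring closure in which an amine displaces bromide from its own chain.

Now the neighbours. In the reactant N5 carries three carbon arms. One is a methylene on an aryl ring. One is a methylene on a six-membered ring with two nitrogens in it. The third is the chain of four carbons, and C2 is its terminal methylene, bonded to Br9. So the same molecule holds both reacting atoms. The product holds a new ring of five atoms, four carbons and one nitrogen, and that nitrogen bears a positive charge. Bromide stands apart as the second product.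

What do I need to know? How long are the two changing bonds at the transition state? How strongly bonded is each there? How high is the barrier? Where does the step come out? I take them one at a time.

Lengths come next. My reference is C2-Br9 measuring 1.96 Å at the path's reactant end. For the saddle point I write down 2.03 Å for N5-C2 and 2.51 Å for C2-Br9 at the transition state. For the new bond I add N5-C2 measuring 1.54 Å at the path's product end.

Now the bonding itself. The Wiberg bond orders are those of GFN2-xTB. What does each changing bond carry at the saddle point? I note N5-C2 with a bond order of 0.33 at the saddle, and beside it C2-Br9 with a bond order of 0.53.

Now I turn to energies. The scale is gas-phase electronic energy, from the reactant-side minimum, except where stated. The neural network potential OrbMol v2 gave coordinates and energies. How high is the climb? The computation finds a 27.2 kcal/mol barrier. And the balance of the step? I close my list with a reaction energy that comes to 7.8 kcal/mol between the two end minima, where the products stay together as an ion pair. A single starting conformer stands behind the barrier. The potential aims to copy ωB97M-V/def2-TZVPD. The uphill reaction energy belongs to the gas phase. A polar solvent stabilises the ammonium and bromide ions, and there such a ring closure runs downhill.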